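In `CC(C)[C@@H:4]1[C:3](C)=[CH:7][C:9]1=O>>CC(C)/[CH:4]=[C:3](/C)[CH:7]=[C:9]=O` one bond has to break, C9-C4, and no new bond forms anywhere. The four-membered ring as drawn runs through C4, C3, C7 and C9, with the isopropyl group on C4, a methyl group on C3 and the carbonyl oxygen on C9. In the same step C3-C4 rises to a double bond, C7-C3 drops to a single bond and C9-C7 rises to a double bond. That leaves C9 at the end of an open chain, carrying two double bonds, one to C7 and one to oxygen.

The step drawn here, read from left to right, is an electrocyclic ring opening of a cyclobutenone to a vinylketene.

Anyone planning to use this ring opening has plain questions for the calculation. How high is the barrier to breaking C9-C4? How much does that number differ from one level to the next? And does the open chain end up below or above the ring, at each level?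

The saddle point and the minima on both sides were optimised once, at B3LYP-D3(BJ)/def2-SVP in gas phase, and every other level below is a single point on those structures. Energies are given in electronic energy at B3LYP-D3(BJ)/def2-SVP in the gas phase and a barrier is counted from the reactant at its lowest located minimum, unless something else is named. The geometry's own level puts the ring opening at a 30.0 kcal/mol barrier at B3LYP-D3(BJ)/def2-SVP in the gas phase, in electronic energy, above the reactant at its lowest located minimum.

With the dispersion term left out, the calculation has a 29.8 kcal/mol barrier at B3LYP/def2-SVP//B3LYP-D3(BJ)/def2-SVP in the gas phase, in electronic energy, above the reactant at its lowest located minimum. A change of basis set brings a 29.9 kcal/mol barrier at B3LYP-D3(BJ)/6-31G(d)//B3LYP-D3(BJ)/def2-SVP in the gas phase, in electronic energy, above the reactant at its lowest located minimum. A second change of basis set brings a 28.1 kcal/mol barrier at B3LYP-D3(BJ)/def2-TZVP//B3LYP-D3(BJ)/def2-SVP in the gas phase, in electronic energy, above the reactant at its lowest located minimum. Last comes a different functional, with a 32.1 kcal/mol barrier at M06-2X/def2-TZVP//B3LYP-D3(BJ)/def2-SVP in the gas phase, in electronic energy, above the reactant at its lowest located minimum.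

Now the far end of the path, the open chain set against the ring. The geometry's own level has a reaction energy of -0.6 kcal/mol at B3LYP-D3(BJ)/def2-SVP in the gas phase, in electronic energy, between the reactant and the product, each at its lowest located minimum. Leaving out the dispersion term gives a reaction energy of -1.8 kcal/mol at B3LYP/def2-SVP//B3LYP-D3(BJ)/def2-SVP in the gas phase, in electronic energy, between the reactant and the product, each at its lowest located minimum. The first change of basis set gives a reaction energy of 0.4 kcal/mol at B3LYP-D3(BJ)/6-31G(d)//B3LYP-D3(BJ)/def2-SVP in the gas phase, in electronic energy, between the reactant and the product, each at its lowest located minimum. The second gives a reaction energy of -3.8 kcal/mol at B3LYP-D3(BJ)/def2-TZVP//B3LYP-D3(BJ)/def2-SVP in the gas phase, in electronic energy, between the reactant and the product, each at its lowest located minimum. The different functional closes the series with a reaction energy of -1.3 kcal/mol at M06-2X/def2-TZVP//B3LYP-D3(BJ)/def2-SVP in the gas phase, in electronic energy, between the reactant and the product, each at its lowest located minimum.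

Back to the barrier, and to how the levels differ, in the same order. What does the dispersion term do here? At B3LYP-D3(BJ)/def2-SVP, in electronic energy, the D3(BJ) dispersion term moves the barrier, counted from the reactant at its lowest located minimum, by 0.2 kcal/mol: the two values count as about the same. Turning to the basis sets, from B3LYP-D3(BJ)/def2-SVP to B3LYP-D3(BJ)/6-31G(d)//B3LYP-D3(BJ)/def2-SVP the barrier, counted from the reactant at its lowest located minimum, moves by 0.1 kcal/mol: the two values count as about the same; both barriers are in electronic energy in the gas phase. The second basis set comes next: from B3LYP-D3(BJ)/def2-SVP to B3LYP-D3(BJ)/def2-TZVP//B3LYP-D3(BJ)/def2-SVP the barrier, counted from the reactant at its lowest located minimum, falls by 1.9 kcal/mol; both barriers are in electronic energy in the gas phase. Finally, from B3LYP-D3(BJ)/def2-SVP to M06-2X/def2-TZVP//B3LYP-D3(BJ)/def2-SVP the barrier, counted from the reactant at its lowest located minimum, rises by 2.1 kcal/mol; both barriers are in electronic energy in the gas phase.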